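On the board stands `C[C:4](=O)[NH:2][CH2:9]C>>[H]/[N:2]=[CH:9]\C.C[CH:4]=O`, and we list the bonds it asks for: C4-H9 has to form, while C9-H9 and N2-C4 have to break. C9-N2 rises to a double bond. Reading along the drawing, H9 leaves C9 and ends on C4, and the one molecule on the left comes apart into two molecules on the right. N2 carries its own hydrogen on both sides, and the oxygen stays on C4. At the saddle point the reacting atoms C4, N2, C9 and H9 form a ring of four atoms.

We locate that saddle point, and the minima on both sides of it, by optimisation at B3LYP-D3(BJ)/def2-SVP. Every other level on our board is a single point on those geometries. How high is the barrier at the geometry's own level? What do the other levels give for this same saddle point? And how far apart do the numbers lie?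

The level is B3LYP-D3(BJ)/def2-SVP in the gas phase and the energies are given in electronic energy, unless something else is named; a barrier is counted from the minimum at the reactant end of the path. We begin with the geometry's own level, where the calculation gives a barrier in electronic energy above the minimum at the reactant end of the path at B3LYP-D3(BJ)/def2-SVP in the gas phase that comes to 88.8 kcal/mol. Now we step to the first single point. That single point comes out with a barrier in electronic energy above the minimum at the reactant end of the path at B3LYP/def2-SVP//B3LYP-D3(BJ)/def2-SVP in the gas phase that comes to 89.5 kcal/mol. Then we change functional and basis set in one move. On the same structures we now read a barrier in electronic energy above the minimum at the reactant end of the path at ωB97M-V/def2-TZVP//B3LYP-D3(BJ)/def2-SVP in the gas phase that comes to 89.8 kcal/mol.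

Now the two ends of the path. What do the same three levels say of the energy between the minima? The geometry's own level has a 35.4 kcal/mol reaction energy in electronic energy between the minima at the two ends of the path at B3LYP-D3(BJ)/def2-SVP in the gas phase. The first single point has a 34.4 kcal/mol reaction energy in electronic energy between the minima at the two ends of the path at B3LYP/def2-SVP//B3LYP-D3(BJ)/def2-SVP in the gas phase. The third level on our board yields a 33.6 kcal/mol reaction energy in electronic energy between the minima at the two ends of the path at ωB97M-V/def2-TZVP//B3LYP-D3(BJ)/def2-SVP in the gas phase.

One shift remains for us to write beside the barriers. At B3LYP-D3(BJ)/def2-SVP, in electronic energy, the D3(BJ) dispersion term moves the barrier, counted from the minimum at the reactant end of the path, by 0.6 kcal/mol, which counts as about the same.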